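The forecaster thought of the diazo carbon next to the carbonyl carbon as the place where the change should begin. The reaction as drawn is `O=[C:7]([CH:3]=[N+:8]=[N-:5])[CH2:4]Cc1cccc(F)c1>>[N:5]#[N:8].O=[C:7]=[CH:3][CH2:4]Cc1cccc(F)c1`. As drawn, from left to right, this step is a Wolff rearrangement. Read along the reactant, C7 is the carbonyl carbon and has two carbon neighbours. One is C3, which bears a hydrogen and the nitrogen pair N8 and N5, with a formal positive charge on N8 and a formal negative charge on N5. The other is C4, a methylene carbon, and from C4 a second methylene group leads to a benzene ring with a fluorine meta to the chain. On the product side, N8 and N5 stand alone as dinitrogen, and C3 is bound to C4 and doubly bound to C7, which keeps its oxygen. So C3-N8 breaks, C4-C7 breaks, C4-C3 forms, and C7-C3 rises to a double bond.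

The forecaster reasoned that the diazo group should be a good leaving group once C3 starts to lose its back-donation. Electron deficiency developing at C3 was thought to pull the migrating group across. The carbonyl oxygen was thought to assist by pushing electron density into the emerging framework. The forecaster judged C4 to be an ordinary primary alkyl migrant. It thought the aryl ring too remote to take part. The fluorine should only slightly reduce the electron richness of the migrating carbon. It reasoned that the barrier should therefore be typical of a concerted alkyl shift with loss of dinitrogen, with no help from a strongly donating migrant. The forecaster expected the departure of dinitrogen to lead and the migration to lag. C4-C3 should then still be long at the saddle point, and C4-C7 should be only moderately elongated. The stable products should make the step strongly exothermic, and the forecaster concluded that the progress of nitrogen loss would still give a central transition state.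

The calculation locates a saddle point, and the optimised structure has a single imaginary frequency of 273i cm-1. The path has a single stage. The bond that C4 leaves is the place to begin, with C4-C7 at 1.53 Å at the reactant end of the path and then C4-C7 at 1.59 Å at the transition state. The forecast of 1.65 Å for C4-C7 was 0.06 Å too long, which counts as a hit. The bond that C4 makes comes next, with C4-C3 at 1.52 Å at the product end of the path and C4-C3 at 2.22 Å at the transition state. The forecast of 2.15 Å for C4-C3 was 0.07 Å too short, which counts as a hit. The carbon-nitrogen bond has C3-N8 at 1.31 Å at the reactant end of the path and C3-N8 at 2.20 Å at the transition state.

How high does this saddle point stand? What follows is electronic energy at ωB97M-V/def2-TZVP on geometries from B3LYP-D3(BJ)/def2-SVP in the gas phase wherever nothing else is named, with each barrier counted from the minimum at the reactant end of the path. On the geometries optimised at B3LYP-D3(BJ)/def2-SVP, the saddle point's and those of the minima on both sides, the barrier in electronic energy above the minimum at the reactant end of the path in the gas phase comes to 43.4 kcal/mol at B3LYP-D3(BJ)/def2-SVP, 35.8 kcal/mol at M06-2X/6-311+G(d,p), 39.7 kcal/mol at M06-2X/6-31G(d), 48.4 kcal/mol at PBE0-D3(BJ)/def2-SVP and 32.9 kcal/mol at ωB97M-V/def2-TZVP. The blind forecast of 28.0 kcal/mol for the barrier in electronic energy above the minimum at the reactant end of the path at ωB97M-V/def2-TZVP//B3LYP-D3(BJ)/def2-SVP in the gas phase was 4.9 kcal/mol too low. Past the barrier comes a reaction energy of -32.2 kcal/mol in electronic energy between the minima at the two ends of the path at ωB97M-V/def2-TZVP//B3LYP-D3(BJ)/def2-SVP in the gas phase. Two continuum media enter next. Going from the gas phase to the SMD (solvation model based on density) continuum model of acetonitrile at B3LYP-D3(BJ)/def2-SVP, in electronic energy, moves the barrier, counted from the reactant at its lowest located minimum, by 0.3 kcal/mol, which counts as about the same. Going from the gas phase to the SMD (solvation model based on density) continuum model of toluene at B3LYP-D3(BJ)/def2-SVP, in electronic energy, moves the barrier, counted from the reactant at its lowest located minimum, by 0.8 kcal/mol, which counts as about the same.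

How far has each bond come at the saddle point? Charges are IAO charges and bond orders are Wiberg bond orders in the IAO basis, at B3LYP-D3(BJ)/def2-SVP. The three bonds that form or break appear with a C3-N8 bond order of 0.21 at the transition state, a C4-C7 bond order of 0.80 and a C4-C3 bond order of 0.18. The remaining pair of changing bonds shows a C7-C3 bond order of 1.37 and an N8-N5 bond order of 2.96. The nitrogen atom bound to C3 has N8 with a charge of 0.26 e at the reactant end of the path and N8 with a charge of 0.05 e at the transition state. The migrating carbon has C4 with a charge of -0.28 e at the reactant end of the path and C4 with a charge of -0.25 e at the transition state. Progress puts the same bonds on a common scale: C3-N8 has covered 84% of the way to its product bond order. The two bonds at C4 come next: C4-C3 has covered 17% of the way to its product bond order, and C4-C7 has covered 17% of the way to its product bond order. On average the three forming and breaking bonds stand at 40% of their change in bond order. The motion across the saddle point divides up as well: C3-N8 makes up 73% of the stretching of the three forming and breaking bonds in the imaginary mode, C4-C3 makes up 24% of the stretching of the three forming and breaking bonds in the imaginary mode, and C4-C7 makes up 4% of the stretching of the three forming and breaking bonds in the imaginary mode. The balance of these changes carries a figure of its own, a synchronicity of 0.43 at the transition state. As for where the saddle point stands on the path, the blind forecast that the transition state would be central does not hold: the saddle point is early.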